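Note to self, the step in question: `[CH2:9]([Br:2])CCC[N:3](CC[C@H]([C@H]1CC=C(C)CC1)C)Cc1ccco1>>c1coc(C[N+:3]2(CC[C@@H](C)[C@@H]3CCC(C)=CC3)[CH2:9]CCC2)c1.[Br-:2]`.

On seeing these structures the forecaster thought of an attack on C9 from the back by N3, with bromide pushed out. The change drawn is a displacement of bromide by an amine of the same chain, which closes a ring. The left side of the drawing is one neutral molecule. The right side is a cation with a new five-membered ring, plus a bromide anion.

The forecaster reasoned that the developing charges in the gas phase would have only the attraction inside the ion pair to help them. It expected this to push the barrier up. The forecaster expected a late transition state for the same reason, with the carbon-bromine bond considerably stretched. The forecaster pictured the forming N3-C9 bond as well developed there. The forecaster reasoned that closing the ring would cost little entropy, and that the effective concentration would be high. It thought the short tether would bend the approach at C9 away from linear, at some cost. The forecaster judged N3 a good donor, and it thought the furylmethyl group would lower its basicity slightly. The forecaster argued that bromide would be a good leaving group and that this would lower the barrier. From all this the forecaster inferred a figure for the barrier and a length for each changing bond at the saddle point.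

Now the calculation. Both geometries and energies were obtained with a neural network potential named OrbMol v2. Values are gas-phase free energy (low modes after Grimme, at 298 K and 1 atm), counted from the minimum at the start of the path. The climb comes out as a barrier of 25.1 kcal/mol. The blind forecast of 22.0 kcal/mol for the barrier ended up 3.1 kcal/mol too low. The balance of the whole step is a reaction energy of 2.3 kcal/mol between the minima at either end, with the products together as an ion pair. The path was traced from a single initial conformer.

On to the two bonds. The bond orders are of Wiberg's kind, from GFN2-xTB. The saddle point carries a bond order of 0.34 for N3-C9 at the saddle and a bond order of 0.53 for C9-Br2.

Lengths next, beginning with the bond that forms. The optimised structures have N3-C9 at 1.53 Å at the path's product end, then N3-C9 measuring 2.02 Å at the saddle point. The forecast of 2.05 Å for N3-C9 came out 0.03 Å too long.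

Then the bond that breaks. The computation yields C9-Br2 at 1.95 Å at the reactant end of the path, then C9-Br2 measuring 2.52 Å at the saddle point. The guess of 2.55 Å for C9-Br2 came out 0.03 Å too long. The potential approximates ωB97M-V in def2-TZVPD. The reaction energy is uphill only because nothing solvates the ions in the gas phase: in a polar solvent such a ring closure runs downhill, to the ammonium salt.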